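`CCC[C:3](=[C:7]=[O:8])[C:10](C)=[O:6].CO[C:2]#[CH:5]`

The central carbon C3 of `CCC[C:3](=[C:7]=[O:8])[C:10](C)=[O:6]` carries a propyl group, is doubly bonded to the ketene carbon C7 and is singly bonded to the acetyl carbon C10. C7 is doubly bonded to O8, and C10 bears a methyl group and is doubly bonded to O6. The atoms O6, C10, C3 and C7 form a chain of four, with O6 and C7 at its ends. In `CO[C:2]#[CH:5]` a triple bond joins C2, which bears the methoxy group, to C5, which bears the one hydrogen. The step as drawn is `CCC[C:3](=[C:7]=[O:8])[C:10](C)=[O:6].CO[C:2]#[CH:5]>>CCC[c:3]1[c:7](=[O:8])[cH:5][c:2](OC)[o:6][c:10]1C`. As drawn, from left to right, this step is a [4+2] cycloaddition of an alpha-oxoketene with an alkyne to a 4H-pyran-4-one.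

Two bonds form, O6-C2 and C7-C5, and each links an end of the chain to an end of the triple bond. The product as drawn holds a six-membered ring. In that ring the methoxy group stands on C2 and the propyl group on C3, C10 keeps its methyl group, and O8 stays on C7 as a carbonyl oxygen. By bond order is meant the Wiberg bond order in the IAO basis, by charge the IAO charge. As drawn, O6-C10 drops to a single bond, C3-C7 drops to a single bond, C2-C5 drops to a double bond and C10-C3 rises to a double bond.

Energies are given in electronic energy at B3LYP-D3(BJ)/def2-SVP in the gas phase, unless something else is named, and a barrier is counted from the complex of the two partners. Where does the transition state lie? The transition state lies at 19% of the stretch of the path in which the bonds change. How far have the bond changes come there? Judged by how far the bond changes have come at the transition state, 15% on average (under 40% early, over 60% late), the transition state is early; the per cent of the stretch says where it lies on the way, which is another measure. Which of the two new bonds has come further at that point? At the transition state, O6-C2 is less advanced than C7-C5. How high is the barrier? The calculation gives a 13.3 kcal/mol barrier in electronic energy above the complex of the two partners at B3LYP-D3(BJ)/def2-SVP in the gas phase. Beside it stands an 18.0 kcal/mol barrier in electronic energy above the complex of the two partners at ωB97M-V/def2-TZVP//B3LYP-D3(BJ)/def2-SVP in the gas phase.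

The atoms to look at along the path are C7 and C5, then O6 and C2. 25% into the stretch of the path in which the bonds change, the electronic energy at B3LYP-D3(BJ)/def2-SVP in the gas phase stands at 12.8 kcal/mol above the complex of the two partners; O6-C2 is 2.57 Å long (bond order 0.04), C7-C5 is 1.97 Å long (0.43). Do the two new bonds change together or one after the other? Along the path O6-C2 lags behind C7-C5. C7-C5 is half changed at 32% of the stretch of the path in which the bonds change, and O6-C2 is half changed at 70% of that stretch. The path runs in one stage. The bond to look at now is O6-C2. 76% into the stretch of the path in which the bonds change, the electronic energy at B3LYP-D3(BJ)/def2-SVP in the gas phase stands at 18.2 kcal/mol below the complex of the two partners; O6-C2 is 1.84 Å long (bond order 0.63), C7-C5 is 1.51 Å long (0.98). At 76% of that stretch the path is not yet at its end: the energy there lies 51.5 kcal/mol above the minimum at the product end of the path. The step as a whole has a -69.7 kcal/mol reaction energy in electronic energy between the minima at the two ends of the path at B3LYP-D3(BJ)/def2-SVP in the gas phase.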